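Bonds to make and break, by atom label, from this reaction: `Cl/[CH:7]=[CH:4]\[CH:8]=[CH2:2].N#C[C:9]#[C:1]C#N>>N#C[C:9]1=[C:1](C#N)[C@@H:7](Cl)[CH:4]=[CH:8][CH2:2]1`. As drawn, from left to right, this step is a Diels-Alder reaction with an alkyne as the dienophile. Two bonds form: C2-C9 and C7-C1. Four more bonds keep both their atoms and change order, and no bond breaks as drawn.

The diene is `[CH2:2]=[CH:8]/[CH:4]=[CH:7]\Cl`, a chain of four carbons running C7, C4, C8, C2, with double bonds at C4-C7 and C2-C8 and a single bond at C8-C4 between them. C2 is a methylene end and bears two hydrogens. C7 is the other end and bears one chlorine and one hydrogen. Across C4-C7, the chlorine is drawn cis to the rest of the chain. C4 and C8 bear one hydrogen each.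

The alkyne is `N#C[C:9]#[C:1]C#N`. C9 and C1 are joined by the triple bond, each carries one cyano group, and neither bears a hydrogen.

The two ends of the diene pair up with the two alkyne carbons: C2 with C9, C7 with C1. Within the diene, C2-C8 drops to a single bond, C4-C7 drops to a single bond, and C8-C4 rises to a double bond. C9-C1, triple in the alkyne, is a double bond in the product.

New in the product is a six-membered carbon ring. C2 is now a ring methylene, and C7 is a stereocentre bearing chlorine and hydrogen. C9 and C1 are ring alkene carbons, each still bearing its cyano group.

Counted from the separated molecules: electronic energies, gas phase, geometries from B3LYP-D3(BJ)/def2-SVP throughout. 17.2 kcal/mol at B3LYP-D3(BJ)/def2-SVP, 19.2 kcal/mol at B3LYP-D3(BJ)/def2-TZVP: this step's barrier moves by +2.0 kcal/mol between the two. Its class, 78 steps computed alike, has a median of +2.5 kcal/mol for that change, with eight of ten from +1.6 kcal/mol to +3.1 kcal/mol: this step lies inside that span. For a next step of this class computed alike: add the class's median to the barrier at B3LYP-D3(BJ)/def2-SVP and allow for 0.9 kcal/mol: in eight of ten or more of these steps the sum lay that near the barrier at B3LYP-D3(BJ)/def2-TZVP. For this step the sum is 19.7 kcal/mol and the barrier at B3LYP-D3(BJ)/def2-TZVP 19.2 kcal/mol: 0.5 kcal/mol apart, within the allowance; without the median added the miss is 2.0 kcal/mol; this step is one of the 78 steps counted.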